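`Fc1cccc([N:8]=[N+:1]=[N-:3])c1.C[C:7](C(=O)C(F)(F)F)=[CH2:2]`

Look at the drawn reactants before any energy. In the azide the chain N8, N1, N3 hangs on a benzene ring through N8, and that ring carries a fluorine meta to the azide. The terminal N3 bears no substituent. In the alkene, C2 is a bare methylene end. C7, the other alkene carbon, carries a methyl group and a carbonyl group, and that carbonyl carbon bears the trifluoromethyl group. So all the substitution on the alkene sits at C7, and C2 has only its hydrogens.

The reaction as drawn: `Fc1cccc([N:8]=[N+:1]=[N-:3])c1.C[C:7](C(=O)C(F)(F)F)=[CH2:2]>>C[C@:7]1(C(=O)C(F)(F)F)[N:3]=[N:1][N:8](c2cccc(F)c2)[CH2:2]1`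

As drawn, from left to right, this step is a 1,3-dipolar cycloaddition of an azide to an alkene.

Reading the product off the drawing: N8-C2 forms, N3-C7 forms, and a new ring closes. N8-N1 drops to a single bond, and C2-C7 drops to a single bond. The transition state has the reacting atoms in a ring of five atoms and is s-trans: the oxygen of the carbonyl group on C7 lies on the side of its bond to C7 away from the double bond C2-C7.

The saddle point and the minima on both sides were optimised at B3LYP-D3(BJ)/def2-SVP, and every other level here is a single point on those geometries. What is open: how high is the barrier at each level, what is the reaction energy at each level, and how far does each barrier lie from the one at the geometry's own level?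

Unless something else is named, an energy here is an electronic energy at B3LYP-D3(BJ)/def2-SVP in the gas phase and a barrier is counted from the separated molecules. The saddle point comes with a barrier of 9.9 kcal/mol at B3LYP-D3(BJ)/def2-SVP in the gas phase, in electronic energy, above the separated molecules. Staying on the same basis set, the next level has a barrier of 18.4 kcal/mol at B3LYP/def2-SVP//B3LYP-D3(BJ)/def2-SVP in the gas phase, in electronic energy, above the separated molecules. Swapping the basis set of the geometry's own level gives a barrier of 8.8 kcal/mol at B3LYP-D3(BJ)/6-31G(d)//B3LYP-D3(BJ)/def2-SVP in the gas phase, in electronic energy, above the separated molecules. A different functional on the original basis set brings a barrier of 13.9 kcal/mol at ωB97X-D/def2-SVP//B3LYP-D3(BJ)/def2-SVP in the gas phase, in electronic energy, above the separated molecules. The last level changes both functional and basis set, and the calculation has a barrier of 16.0 kcal/mol at ωB97M-V/def2-TZVP//B3LYP-D3(BJ)/def2-SVP in the gas phase, in electronic energy, above the separated molecules there.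

Now the reaction energies, in the same order of levels. The ring product has a -24.1 kcal/mol reaction energy at B3LYP-D3(BJ)/def2-SVP in the gas phase, in electronic energy, between the separate, relaxed molecules of the two sides. On the same basis set, the next level has a -16.9 kcal/mol reaction energy at B3LYP/def2-SVP//B3LYP-D3(BJ)/def2-SVP in the gas phase, in electronic energy, between the separate, relaxed molecules of the two sides. The swapped basis set gives a -25.0 kcal/mol reaction energy at B3LYP-D3(BJ)/6-31G(d)//B3LYP-D3(BJ)/def2-SVP in the gas phase, in electronic energy, between the separate, relaxed molecules of the two sides. The different functional brings a -31.2 kcal/mol reaction energy at ωB97X-D/def2-SVP//B3LYP-D3(BJ)/def2-SVP in the gas phase, in electronic energy, between the separate, relaxed molecules of the two sides. The last level has a -26.5 kcal/mol reaction energy at ωB97M-V/def2-TZVP//B3LYP-D3(BJ)/def2-SVP in the gas phase, in electronic energy, between the separate, relaxed molecules of the two sides.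

Back to the barriers: how far does each one lie from the geometry's own level? For the level on the same basis set, set against B3LYP-D3(BJ)/def2-SVP, B3LYP/def2-SVP//B3LYP-D3(BJ)/def2-SVP raises the barrier, counted from the separated molecules, by 8.5 kcal/mol; both barriers are in electronic energy in the gas phase. With the swapped basis set, set against B3LYP-D3(BJ)/def2-SVP, B3LYP-D3(BJ)/6-31G(d)//B3LYP-D3(BJ)/def2-SVP lowers the barrier, counted from the separated molecules, by 1.1 kcal/mol; both barriers are in electronic energy in the gas phase. For the different functional, set against B3LYP-D3(BJ)/def2-SVP, ωB97X-D/def2-SVP//B3LYP-D3(BJ)/def2-SVP raises the barrier, counted from the separated molecules, by 4.0 kcal/mol; both barriers are in electronic energy in the gas phase. And for the last level, set against B3LYP-D3(BJ)/def2-SVP, ωB97M-V/def2-TZVP//B3LYP-D3(BJ)/def2-SVP raises the barrier, counted from the separated molecules, by 6.1 kcal/mol; both barriers are in electronic energy in the gas phase.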